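Both members start from `C/[N+:7]([CH2-:2])=[CH:5]/[C:4](C)=O`: C2 is a bare methylene end on N7, and C5, also on N7, bears the acetyl group. The other partner is a terminal alkyne, `COCC[C:8]#[CH:9]` in the methoxymethyl member and `FC(F)(F)OC[C:8]#[CH:9]` in the trifluoromethoxy member, with the chain on C8 and a hydrogen on C9. The methoxymethyl member runs as `C/[N+:7]([CH2-:2])=[CH:5]/[C:4](C)=O.COCC[C:8]#[CH:9]>>COCC[C:8]1=[CH:9][CH2:2][N:7](C)[C@H:5]1[C:4](C)=O`, the trifluoromethoxy member as `C/[N+:7]([CH2-:2])=[CH:5]/[C:4](C)=[O:6].FC(F)(F)OC[C:8]#[CH:9]>>C[N:7]1[CH2:2][CH:9]=[C:8](COC(F)(F)F)[C@H:5]1[C:4](C)=[O:6]`. C5-C8 and C2-C9 form. Each product holds a five-membered ring, as in `COCC[C:8]1=[CH:9][CH2:2][N:7](C)[C@H:5]1[C:4](C)=O`. C8-C9 is triple in the alkyne and double in the product, and C5-N7 goes from double to single. The one change lies in the chain on C8, an atom that gains a bond. In the methoxymethyl member two saturated carbons stand between C8 and the oxygen of the methoxy group; in the trifluoromethoxy member one methylene stands between C8 and the oxygen that carries the trifluoromethyl group.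

The forecaster reasoned that the filled orbital of the dipole would interact with the empty orbital of the alkyne. It reasoned that anything pulling electron density out of the triple bond should narrow that orbital gap and lower the barrier. The forecaster thought the methoxy group too remote to change much across two saturated carbons. The trifluoromethoxy group should make the alkyne distinctly electron-poor from its place one carbon from C8. The forecaster expected the trifluoromethoxy member to have the lower barrier, and it guessed the size of the gap from an inductive effect passed through one saturated carbon.

Unless the sentence names something else, read every energy as electronic energy at ωB97M-V/def2-TZVP on geometries from B3LYP-D3(BJ)/def2-SVP in the gas phase and every barrier as measured from the separated molecules. The blind forecast that the trifluoromethoxy member would have the lower barrier holds: the barrier in electronic energy above the separated molecules at ωB97M-V/def2-TZVP//B3LYP-D3(BJ)/def2-SVP in the gas phase for the methoxymethyl member, 7.9 kcal/mol, is higher than that for the trifluoromethoxy member, 3.2 kcal/mol. As to the size of the gap, the blind forecast of 1.5 kcal/mol for the gap by which the trifluoromethoxy member would lie below the other, both barriers taken in electronic energy above the separated molecules at ωB97M-V/def2-TZVP//B3LYP-D3(BJ)/def2-SVP in the gas phase, came out 3.2 kcal/mol too small. From one member to the other, in the calculation, the barrier in electronic energy above the separated molecules at ωB97M-V/def2-TZVP//B3LYP-D3(BJ)/def2-SVP in the gas phase of the trifluoromethoxy member lies 4.7 kcal/mol below that of the methoxymethyl member.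

The bond to ask about next is C5-C8, at the carbon with the varied chain, and then C2-C9. The bond orders are of Wiberg's kind, in the IAO basis, at B3LYP-D3(BJ)/def2-SVP. For these bonds in the two transition states, the two members are about the same in the mean share of their change in bond order that the two forming bonds have made, the share of its change in bond order that C5-C8 has made, the share of its change in bond order that C2-C9 has made and the synchronicity, all at the transition state. On the position along the path, the transition state is early in both members. At the end of the step, the reaction energy in electronic energy between the separate, relaxed molecules of the two sides at ωB97M-V/def2-TZVP//B3LYP-D3(BJ)/def2-SVP in the gas phase for the trifluoromethoxy member, -75.2 kcal/mol, is lower than that for the methoxymethyl member, -72.0 kcal/mol. In the geometry step of the calculation, the barrier in electronic energy above the separated molecules at B3LYP-D3(BJ)/def2-SVP in the gas phase for the methoxymethyl member, 2.1 kcal/mol, is higher than that for the trifluoromethoxy member, -0.4 kcal/mol.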